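Start at the reactant end of the path, where every bond still stands as drawn: `C/C([Si](C)(C)C)=[C:9](\[NH3+:2])[O-:7]` with one water as its partner, `[OH2:3]`. Written out as a whole, the step is `C/C([Si](C)(C)C)=[C:9](\[NH3+:2])[O-:7].[OH2:3]>>C/C([Si](C)(C)C)=[C:9](\[NH2:2])[OH:7].[OH2:3]`.

The step drawn here, read from left to right, is a proton transfer step of an addition of a nitrogen nucleophile to a heterocumulene (the proton moves in the zwitterion over one relay molecule).

Take the left side as you would any drawing. C9 carries three things: O7 with its negative charge, N2 with its positive charge, and a double bond to the carbon that holds a methyl group and a trimethylsilyl group. N2 has three hydrogens, one of them named H2. The water is O3, and one of its two hydrogens is named H3. On the right side N2 is a neutral nitrogen with two hydrogens, O7 is a neutral oxygen holding the former H3, and the water has H2 in place of H3. So two bonds must form, H2-O3 and O7-H3, and two must break, H2-N2 and O3-H3. Hydrogen H2 ends on the water, and H3 ends on O7.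

Two hydrogens have to move, and I want to know where the top of the climb lies, how high it is and how the bonds change along the way. First the ground rules: the level is B3LYP-D3(BJ)/ma-def2-SVP (with p functions on hydrogen) in a conductor-like polarizable continuum model of water and the energies are given in electronic energy, unless something else is named; a barrier is counted from the complex of the two partners; the geometries were optimised in that medium too. By bond order is meant the Wiberg bond order in the IAO basis, by charge the IAO charge.

Where does the transition state lie? The transition state comes at 33% of the stretch of the path in which the bonds change. Put a ruler on the four bonds to H2 and H3: at 33% of the stretch of the path in which the bonds change the electronic energy at B3LYP-D3(BJ)/ma-def2-SVP (with p functions on hydrogen) in a conductor-like polarizable continuum model of water is 8.2 kcal/mol above the complex of the two partners, with H2-O3 at 1.43 Å (bond order 0.28), O7-H3 at 1.10 Å (0.55), H2-N2 at 1.14 Å (0.61), O3-H3 at 1.37 Å (0.33).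

How high is the barrier? The climb comes out as an 8.2 kcal/mol barrier in electronic energy above the complex of the two partners at B3LYP-D3(BJ)/ma-def2-SVP (with p functions on hydrogen) in a conductor-like polarizable continuum model of water. Right beside it stands a 9.6 kcal/mol barrier in electronic energy above the complex of the two partners at ωB97M-V/def2-TZVP//B3LYP-D3(BJ)/ma-def2-SVP (with p functions on hydrogen) in a conductor-like polarizable continuum model of water. The path runs in one stage.

Do the bonds change together or one after the other? Along the path O7-H3 and O3-H3 change together. For H3, O7-H3 is half changed at 27% of the stretch of the path in which the bonds change, and O3-H3 is half changed at 28% of that stretch. For the other hydrogen, H2, H2-O3 is half changed at 41% of that stretch, and H2-N2 is half changed at 42% of that stretch.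

Of the two new bonds, which has come further at the transition state? At the transition state, O7-H3 is further along than H2-O3. And of the two bonds that break? At the transition state, H2-N2 is less advanced than O3-H3. How far has the step come as a whole at that point? Judged by how far the bond changes have come at the transition state, 47% on average (under 40% early, over 60% late), the transition state is central; the per cent of the stretch says where it lies on the way, which is another measure.

Look next at H2 on its way to O3 and at H3 on its way to O7: at 99% of the stretch of the path in which the bonds change the electronic energy at B3LYP-D3(BJ)/ma-def2-SVP (with p functions on hydrogen) in a conductor-like polarizable continuum model of water is 3.0 kcal/mol below the complex of the two partners, with H2-O3 at 0.99 Å (bond order 0.76), O7-H3 at 0.98 Å (0.75), H2-N2 at 1.89 Å (0.12), O3-H3 at 1.80 Å (0.11). The point at 99% of that stretch is not the path's end: its energy stands 2.8 kcal/mol above the minimum at the product end of the path. The step carries a reaction energy in electronic energy between the minima at the two ends of the path at B3LYP-D3(BJ)/ma-def2-SVP (with p functions on hydrogen) in a conductor-like polarizable continuum model of water that comes to -5.8 kcal/mol.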